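Student: How high is the barrier for this step, and how much does the number move when the level changes?

Tutor: Begin with the structure, `C[C:3](O)([O:2][CH:5]=[O:7])[NH2:8]`. The carbon C3 carries four groups: a methyl group, a hydroxyl group, the amino nitrogen N8 and the oxygen O2 of a formate ester. O2 is bound to the formyl carbon C5, and C5 bears the carbonyl oxygen O7. N8 holds the hydrogen H8.

The products are `[H]/[N:8]=[C:3](/C)O` and `[OH:7][CH:5]=[O:2]`. Comparing the two sides tells us what has to happen. C3-O2 breaks, which frees the formate part. N8-H8 breaks and O7-H8 forms, which moves the hydrogen from nitrogen to the carbonyl oxygen. C3-N8 rises to a double bond. Within the formate, C5-O2 rises to a double bond and C5-O7 drops to a single bond. At the saddle point the reacting atoms H8, N8, C3, O2, C5 and O7 form a ring of six atoms.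

The saddle point and the minima on both sides of it were optimised at B3LYP-D3(BJ)/def2-SVP; the other levels are single points on those geometries. A word on bookkeeping comes next: barriers are counted from the minimum at the reactant end of the path; unless something else is named they are given in electronic energy, in the gas phase, at B3LYP-D3(BJ)/def2-SVP.

What does each level give for the climb? According to the calculation, the barrier in electronic energy above the minimum at the reactant end of the path in the gas phase, always with the saddle point and the minima on both sides as optimised at B3LYP-D3(BJ)/def2-SVP, comes to 9.3 kcal/mol at B3LYP-D3(BJ)/def2-SVP, 9.7 kcal/mol at B3LYP/def2-SVP and 13.3 kcal/mol at ωB97M-V/def2-TZVP.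

What about the energy of the whole step? At the geometry's own level the calculation gives a reaction energy of -5.2 kcal/mol in electronic energy between the minima at the two ends of the path at B3LYP-D3(BJ)/def2-SVP in the gas phase. Next comes a reaction energy of -6.5 kcal/mol in electronic energy between the minima at the two ends of the path at B3LYP/def2-SVP//B3LYP-D3(BJ)/def2-SVP in the gas phase. The third value is a reaction energy of -2.2 kcal/mol in electronic energy between the minima at the two ends of the path at ωB97M-V/def2-TZVP//B3LYP-D3(BJ)/def2-SVP in the gas phase.

Now your second question, in the same order of levels. According to the calculation, going from B3LYP-D3(BJ)/def2-SVP to B3LYP/def2-SVP//B3LYP-D3(BJ)/def2-SVP, in electronic energy in the gas phase, moves the barrier, counted from the minimum at the reactant end of the path, by 0.4 kcal/mol, which counts as about the same. For the other level, going from B3LYP-D3(BJ)/def2-SVP to ωB97M-V/def2-TZVP//B3LYP-D3(BJ)/def2-SVP, in electronic energy in the gas phase, raises the barrier, counted from the minimum at the reactant end of the path, by 3.9 kcal/mol.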